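The bonds to make in `C[N-:5][N+:6]#[C:8]c1ccc(F)cc1.Cl[C:1]#[CH:9]>>C[n:5]1[n:6][c:8](-c2ccc(F)cc2)[c:1](Cl)[cH:9]1` are two: C8-C1 forms and N5-C9 forms. As drawn, from left to right, this step is a 1,3-dipolar cycloaddition of a nitrile imine to an alkyne. The nitrile imine `C[N-:5][N+:6]#[C:8]c1ccc(F)cc1` has a reacting chain of three atoms: N5 carries a methyl group and the formal negative charge, N6 carries the formal positive charge, and C8, joined to N6 by a triple bond, carries a phenyl ring with fluorine para to C8. The alkyne `[CH:9]#[C:1]Cl` is chloroethyne, a two-carbon molecule in which C1 carries the chlorine atom, C9 carries a hydrogen atom, and a triple bond joins the two carbons. The product `C[n:5]1[cH:9][c:1](Cl)[c:8](-c2ccc(F)cc2)[n:6]1` is a neutral pyrazole, a five-membered ring of N5, N6, C8, C1 and C9. The new bond C8-C1 joins the aryl-bearing carbon to the chlorine-bearing carbon, and the new bond N5-C9 joins the methyl-bearing nitrogen to the hydrogen-bearing carbon. The formal charges of the nitrile imine are absent from the drawing of the product. Both triple bonds of the reactants are gone from that drawing, where the atoms they joined stand as neighbours in the ring.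

The energies are electronic, in the gas phase; the two levels differ in how the energy is computed, not in the structures: the geometries are those of B3LYP-D3(BJ)/def2-SVP; each reaction energy is taken between the separate, relaxed molecules of the two sides. From M06-2X/def2-TZVP to ωB97M-V/def2-TZVP this step's reaction energy goes from -113.9 kcal/mol to -118.2 kcal/mol: the reaction energy shifts by -4.3 kcal/mol. Over 384 counted steps of this class, the same change of level shifts the reaction energy by -4.0 kcal/mol in the median, by -5.1 kcal/mol to -3.1 kcal/mol in eight of ten; this step is among those counted and lies inside that span. For a further step in this class, the estimate of the reaction energy at ωB97M-V/def2-TZVP is the value at M06-2X/def2-TZVP less 4.0 kcal/mol, with a margin of 1.1 kcal/mol (how far that span reaches from its median); what the margin covers is the shift's spread among the counted steps, not the error of either level. Applied to this step, the rule turns -113.9 kcal/mol into -117.9 kcal/mol (less 4.0 kcal/mol); at ωB97M-V/def2-TZVP the calculation gives -118.2 kcal/mol; the two values lie 0.3 kcal/mol apart, inside the margin.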